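`CC(=O)c1ccc(-c2ccc[n:8][c:5]2[N:2]=[N+:6]=[N-:1])cc1`

What sits at the reacting atoms? C5 is a carbon of a pyridine ring. It carries an azide group through N2, and it is bonded to the ring nitrogen N8. N6 is the middle nitrogen of the azide and N1 is its end. The ring carbon on the other side of C5 carries a phenyl ring, and that phenyl ring has an acetyl group opposite the bond between the two rings. The drawn change is `CC(=O)c1ccc(-c2ccc[n:8][c:5]2[N:2]=[N+:6]=[N-:1])cc1>>CC(=O)c1ccc(-c2ccc[n:8]3[c:5]2[n:2][n:6][n:1]3)cc1`.

As drawn, from left to right, this step is an azide-tetrazole ring closure.

What has to happen? The new bond N8-N1 forms, and no bond breaks. The product has a five-membered ring fused to the pyridine, and four of its atoms are nitrogen.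

What would this cost? The forecaster reasoned that the lone pair of N8 attacks N1. It expected the bending of the linear azide to be the main cost. Some conjugation of N2 with the pyridine ring should be lost as well. The forecaster assumed that the lowest conformer has the azide turned away from N8, which would add a small rotational penalty. The neighbouring aryl group should nudge the azide out of plane and add slightly to the barrier. And the balance of the step? The forecaster expected the new ring to bring stabilisation, but it also expected a price in lone pair repulsion along the four nitrogen atoms. It reasoned that the acetylphenyl group would make the closed form slightly less favoured. The forecaster concluded that the step would run downhill on balance.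

How high is the barrier? The level is ωB97M-V/def2-TZVP//B3LYP-D3(BJ)/def2-SVP in the gas phase and the energies are given in electronic energy, unless something else is named; a barrier is counted from the reactant at its lowest located minimum. The calculation finds a barrier in electronic energy above the reactant at its lowest located minimum at ωB97M-V/def2-TZVP//B3LYP-D3(BJ)/def2-SVP in the gas phase that comes to 19.6 kcal/mol.

The blind forecast of 23.0 kcal/mol for the barrier in electronic energy above the reactant at its lowest located minimum at ωB97M-V/def2-TZVP//B3LYP-D3(BJ)/def2-SVP in the gas phase was 3.4 kcal/mol too high.

From where is that climb counted? The path has a starting point of its own, and from there the calculation arrives at a barrier in electronic energy above the minimum at the reactant end of the path at ωB97M-V/def2-TZVP//B3LYP-D3(BJ)/def2-SVP in the gas phase that comes to 19.6 kcal/mol.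

What do other levels make of the same saddle point? With the saddle point and the minima on both sides kept as optimised at B3LYP-D3(BJ)/def2-SVP, the barrier in electronic energy above the reactant at its lowest located minimum in the gas phase comes to 19.4 kcal/mol at B3LYP-D3(BJ)/def2-SVP, 17.0 kcal/mol at B3LYP-D3(BJ)/6-31G(d), 22.9 kcal/mol at M06-2X/def2-TZVP, 19.3 kcal/mol at PBE0-D3(BJ)/def2-TZVP and 19.6 kcal/mol at ωB97M-V/def2-TZVP.

Taken one at a time, in electronic energy in the gas phase, the change from B3LYP-D3(BJ)/def2-SVP to B3LYP-D3(BJ)/6-31G(d)//B3LYP-D3(BJ)/def2-SVP lowers the barrier, counted from the reactant at its lowest located minimum, by 2.4 kcal/mol. In turn, in electronic energy in the gas phase, the change from B3LYP-D3(BJ)/def2-SVP to M06-2X/def2-TZVP//B3LYP-D3(BJ)/def2-SVP raises the barrier, counted from the reactant at its lowest located minimum, by 3.5 kcal/mol. Finally, in electronic energy in the gas phase, the change from B3LYP-D3(BJ)/def2-SVP to PBE0-D3(BJ)/def2-TZVP//B3LYP-D3(BJ)/def2-SVP moves the barrier, counted from the reactant at its lowest located minimum, by 0.1 kcal/mol, which counts as about the same.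

Where does the step lead? The closure shows a reaction energy in electronic energy between the minima at the two ends of the path at B3LYP-D3(BJ)/def2-SVP in the gas phase that comes to -1.3 kcal/mol. It also has a reaction energy in electronic energy between the minima at the two ends of the path at ωB97M-V/def2-TZVP//B3LYP-D3(BJ)/def2-SVP in the gas phase that comes to -6.0 kcal/mol. The step carries a reaction energy in electronic energy between the separate, relaxed molecules of the two sides at ωB97M-V/def2-TZVP//B3LYP-D3(BJ)/def2-SVP in the gas phase that comes to -5.9 kcal/mol.

The blind forecast of -4.0 kcal/mol for the reaction energy in electronic energy between the separate, relaxed molecules of the two sides at ωB97M-V/def2-TZVP//B3LYP-D3(BJ)/def2-SVP in the gas phase was 1.9 kcal/mol too high, which counts as a hit.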